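Question: for the step `Oc1ccc(/C=C/CO[C@@H]2O[C@H](C[OH:9])[C@@H](O)[C@H](O)[C@H]2O)cc1.CN(C)c1cc[n+:4]([C:1](C)=O)cc1.CC(C)C(=O)[O-:6]>>C[C:1](=O)[O:9]C[C@H]1O[C@@H](OC/C=C/c2ccc(O)cc2)[C@H](O)[C@@H](O)[C@@H]1O.CC(C)C(=O)[OH:6].CN(C)c1cc[n:4]cc1`, which bonds change, what does the transition state look like, and how large is the barrier?

Answer: O9-C1 forms and H9-O6 forms, while C1-N4 breaks and O9-H9 breaks. The drawing shows an acyl transfer from an acyl pyridinium ion to an alcohol, with a carboxylate taking the proton.

The substrate carries a six-membered sugar ring with three secondary hydroxyl groups and one hydroxymethyl group. O9 is the oxygen of that hydroxymethyl group, and H9 is its hydrogen. C1 is the carbonyl carbon of the acetyl group; it bears a methyl group and a doubly bonded oxygen, and it is bonded to N4. N4 is the ring nitrogen of the acetyl dimethylaminopyridinium and carries the formal positive charge, with the dimethylamino group on the ring carbon opposite. O6 is a carboxylate oxygen of the isobutyrate and carries the formal negative charge. In the products, C1 is bonded to O9 in an acetate ester, O6 bears the former H9 in a carboxylic acid, and N4 is a neutral ring nitrogen.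

How long are the four bonds at the saddle point, and where does H9 stand between O9 and O6? For the two bonds that break, the calculation yields C1-N4 at 1.45 Å at the reactant end of the path and O9-H9 at 1.00 Å at the path's reactant end. The optimised saddle point has 1.94 Å for O9-C1 and 1.19 Å for H9-O6 and 1.53 Å for C1-N4 and 1.22 Å for O9-H9. For the two new bonds, the computed structure has O9-C1 at 1.35 Å at the product end and H9-O6 at 0.97 Å at the path's product end.

Bond orders are of Wiberg's kind, computed with GFN2-xTB. What are the bond orders of these four bonds at the saddle point? The forming bonds show a bond order of 0.35 for O9-C1 in the transition structure and a bond order of 0.44 for H9-O6. The breaking bonds show a bond order of 0.83 for C1-N4 and a bond order of 0.39 for O9-H9.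

How high is the barrier, and where does the step finish in energy? The geometries and energies were produced by OrbMol v2, a neural network potential. The potential was fitted to ωB97M-V with def2-TZVPD. The electronic energies were corrected by a small network taught on related steps at the potential's target DFT level. Barriers are counted from the minimum on the reactant side, in gas-phase electronic energy; in that minimum the molecules lie together as one complex. This step has a barrier of 9.8 kcal/mol. The calculation gives it a reaction energy of -15.1 kcal/mol, from one end of the path to the other, the products lying together as one complex. The start is one located arrangement of the partners, in one conformer, which need not be the lowest. Electronic energies include no zero-point energy, while a hydrogen moves in this step. The path ends with the pyridine off the carbon, and a shallow adduct in between cannot be ruled out at the reference level.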